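This case turns on the distance between what structures show and what only a calculation supplies. The forecaster saw the two reacting molecules, the bonds that change, the level, the medium and what was asked, and it saw no number of the calculation. The reaction before it, with labels on the reacting atoms, is `c1ccc([C:4]#[N+:2][S-:5])cc1.C1CC1[CH:3]=[CH2:8]>>c1ccc([C:4]2=[N:2][S:5][C@@H:3](C3CC3)[CH2:8]2)cc1`.

The step drawn here, read from left to right, is a 1,3-dipolar cycloaddition of a nitrile sulfide to an alkene.

Partner A is `[S-:5][N+:2]#[C:4]c1ccccc1`, which bears N2, C4 and S5, and partner B is `[CH2:8]=[CH:3]C1CC1`, which bears C3 and C8. In partner A, a phenyl ring is bonded to C4, C4 is bonded to N2, and N2 is bonded to S5, with a formal positive charge on N2 and a formal negative charge on S5. In partner B, a cyclopropyl group is bonded to C3, and C3 is double-bonded to the terminal methylene carbon C8. Two bonds form, C4-C8 and S5-C3. C8-C3 drops to a single bond, and C4-N2 is drawn double on the right where it is drawn triple on the left. The product is `c1ccc(C2=NS[C@@H](C3CC3)C2)cc1`, and its new ring has five members.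

From these structures alone, the forecaster reasoned toward a barrier. It reasoned that a nitrile sulfide was a reactive dipole and that a simple alkene was a weak dipolarophile. The forecaster thought the interaction would be largely orbital controlled. It expected the phenyl group to stabilise the dipole somewhat and to raise the barrier slightly. The cyclopropyl group on C3 was thought to be a mild donor through its bent bonds. The forecaster inferred one figure for the barrier above the complex of the two partners.

For the transition state, the forecaster pictured a definite distance for each forming bond. It argued that sulfur was a large atom with a long bond to carbon. The S5-C3 distance should therefore stay well above its final value at that point. The forecaster concluded that the bonding at the transition state would be slight and that the transition state would be early.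

Now the calculation. The path has a single stage. The saddle point on that path is the structure to read, beginning at the carbon end of the new ring. The optimised structures give a C4-C8 distance of 1.52 Å at the product end of the path and a C4-C8 distance of 2.23 Å at the transition state. The forecast of 2.25 Å for C4-C8 turned out 0.02 Å too long, which counts as a hit. On the sulfur side of the ring, the same two structures have an S5-C3 distance of 1.87 Å at the product end of the path and an S5-C3 distance of 2.86 Å at the transition state. The forecast of 2.60 Å for S5-C3 turned out 0.26 Å too short.

How far have the bonds travelled by that point? Bond orders are Wiberg bond orders in the IAO basis and charges are IAO charges, at B3LYP-D3(BJ)/def2-SVP. The two forming bonds show C4-C8 with a bond order of 0.29 at the transition state and S5-C3 with a bond order of 0.22. Within the partners, the calculation has C4-N2 with a bond order of 2.11 and C8-C3 with a bond order of 1.63. C4-C8 has covered 30% of the way to its product bond order, and S5-C3 has covered 23% of the way to its product bond order. On average the two forming bonds stand at 26% of their change in bond order. On the position of the transition state, the blind forecast that the transition state would be early holds: the transition state is early.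

The shift of charge between the molecules is a separate question. Partner A has taken up 0.03 e of charge at the transition state, and partner B has given up 0.03 e of charge at the transition state. At the sulfur terminus, S5 shows a charge of -0.11 e on S5 at the reactant end of the path and a charge of 0.00 e on S5 at the transition state.

Energy enters the discussion here. The setting, unless another is named: electronic energy, ωB97M-V/def2-TZVP//B3LYP-D3(BJ)/def2-SVP, the gas phase, with a barrier measured from the complex of the two partners. The frontier orbitals are the first energies to set side by side. Partner A has the HOMO of partner A at -5.7 eV at B3LYP-D3(BJ)/def2-SVP and the LUMO of partner A at -1.9 eV at B3LYP-D3(BJ)/def2-SVP. Partner B has the HOMO of partner B at -6.6 eV at B3LYP-D3(BJ)/def2-SVP and the LUMO of partner B at 0.4 eV at B3LYP-D3(BJ)/def2-SVP. The gap from the HOMO of partner A to the LUMO of partner B at B3LYP-D3(BJ)/def2-SVP, 6.1 eV, is larger than the gap from the HOMO of partner B to the LUMO of partner A at B3LYP-D3(BJ)/def2-SVP, 4.6 eV.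

Deforming the partners comes at a cost on each side. The electronic distortion energy of partner A at B3LYP-D3(BJ)/def2-SVP in the gas phase, 14.4 kcal/mol, is larger than that of partner B, 4.4 kcal/mol. Once the distorted partners meet, the calculation has an electronic interaction energy of -14.2 kcal/mol between the two distorted partners at the transition state at B3LYP-D3(BJ)/def2-SVP in the gas phase. The 14.4 kcal/mol of electronic energy to distort partner A, the 4.4 kcal/mol of electronic energy to distort partner B and the electronic interaction energy of -14.2 kcal/mol between them add up to the barrier of 4.6 kcal/mol in electronic energy above the separated molecules at B3LYP-D3(BJ)/def2-SVP in the gas phase.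

The step as drawn carries a -45.4 kcal/mol reaction energy at ωB97M-V/def2-TZVP//B3LYP-D3(BJ)/def2-SVP in the gas phase, in electronic energy, between the minima at the two ends of the path. The climb that the step must make is a barrier of 16.2 kcal/mol at ωB97M-V/def2-TZVP//B3LYP-D3(BJ)/def2-SVP in the gas phase, in electronic energy, above the complex of the two partners. The blind forecast of 14.0 kcal/mol for the barrier in electronic energy above the complex of the two partners at ωB97M-V/def2-TZVP//B3LYP-D3(BJ)/def2-SVP in the gas phase turned out 2.2 kcal/mol too low.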